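`CC(C)O[C:1]1=[CH:5][CH2:6][CH2:4]1>>CC(C)O[C:1]([CH:5]=[CH2:6])=[CH2:4]`

`N#Cc1cccc([C:1]2=[CH:5][CH2:6][CH2:4]2)c1>>N#Cc1cccc([C:1]([CH:5]=[CH2:6])=[CH2:4])c1`

The two reactions drawn here belong to one class: read from left to right, each is an electrocyclic ring opening of a cyclobutene.

One thing changes between the two structures: the group on C1. In the isopropoxy member that group is an isopropyl ether, with its oxygen bonded straight to C1. In the 3-cyanophenyl member it is a benzene ring, bonded to C1 through a ring carbon, with the cyano group on the ring carbon meta to that link. Everything else is shared. Each reactant is a cyclobutene, a ring of four carbons with one double bond. Going round the ring: C1, C5, C6, C4, with the double bond between C1 and C5. C6 and C4 are both methylene carbons. In both reactions C6-C4 breaks, and no new bond forms between separate atoms. C5-C1 drops to a single bond. C6-C5 rises to a double bond, and so does C1-C4. Where the group sits: C1 is a reacting atom, and it is bonded to C4, one end of the breaking bond. The cyano group lies outside the reacting atoms. Each product is an open-chain conjugated diene, a butadiene with the group still on C1, now an inner carbon of the chain.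

The kind of energy and the level stay the same throughout: electronic energy, at B3LYP-D3(BJ)/def2-SVP; a gap is called only where it is larger than 1.0 kcal/mol; no structure is optimised anew in the solvent model: the geometries are the gas-phase ones; for either member a barrier is the height above the reactant at its lowest located minimum.

In the gas phase the barrier is 37.8 kcal/mol for the isopropoxy member and 35.4 kcal/mol for the 3-cyanophenyl member; the gap is 2.4 kcal/mol, and the lower barrier is the 3-cyanophenyl member's.

The barriers in a conductor-like polarizable continuum model of toluene are 37.5 kcal/mol for the isopropoxy member and 35.4 kcal/mol for the 3-cyanophenyl member: the 3-cyanophenyl member has the lower barrier, by 2.1 kcal/mol.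

From the gas phase to the conductor-like model of toluene the isopropoxy member's barrier moves by -0.3 kcal/mol and the 3-cyanophenyl member's by 0.0 kcal/mol; taken as the 3-cyanophenyl member's barrier less the isopropoxy member's, the gap is -2.4 kcal/mol in the gas phase and -2.1 kcal/mol in the conductor-like model of toluene, a move of 0.3 kcal/mol.

Across 177 counted pairs of 120 reactions in this class, the median size of a barrier's move is 0.1 kcal/mol, that of a gap's move 0.1 kcal/mol; 0.2 kcal/mol or less is the move of eight gaps in ten; counted over the 110 pairs whose gap is called in the gas phase: the same order in the conductor-like model of toluene in 108, the other order in none, too close to call in 2; this pair is among those counted.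

As for a further pair of this class, the gap in the conductor-like model of toluene is usually found within 0.2 kcal/mol of the gap in the gas phase; a single barrier moves no further here than a gap: 0.1 kcal/mol in the median against 0.1 kcal/mol; how true the continuum model is lies outside these numbers.

This pair's gap moves by 0.3 kcal/mol, beyond the allowance of 0.2 kcal/mol; the order of the two holds, with the 3-cyanophenyl member the lower in the gas phase as in the conductor-like model of toluene.

How often such an estimate holds was counted on some computed cases of the class; for further cases it may hold less often.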